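`C[C@@H:5]([CH3:7])[O:1][C:3](C(F)(F)F)=[O:9]`

Start with the ring of six reacting atoms at the transition state: H7, C7, C5, O1, C3 and O9. You have this reaction in front of you: `C[C@@H:5]([CH3:7])[O:1][C:3](C(F)(F)F)=[O:9]>>C[CH:5]=[CH2:7].FC(F)(F)[C:3](=[O:1])[OH:9]`. Walk round the ring and read off what must change. O9 picks up H7 from C7, and so H7-O9 forms and H7-C7 breaks. C5-O1 breaks as well. C7-C5 rises to a double bond, O1-C3 rises to a double bond, and C3-O9 drops to a single bond. One molecule goes in, and two come out.

As drawn, from left to right, this step is an ester pyrolysis (syn elimination of an acid from a carboxylic or carbonic ester).

So what do you want to know? How high is the barrier of this step? When you say "the barrier", which number do you mean? Does the kind of energy move it? Does the starting point of the count move it?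

First, the convention for what comes next: barriers are counted from the reactant at its lowest located minimum; unless something else is named they are given in electronic energy, in the gas phase, at ωB97M-V/def2-TZVP//B3LYP-D3(BJ)/def2-SVP. On that footing, the calculation gives a barrier of 47.0 kcal/mol in electronic energy above the reactant at its lowest located minimum at ωB97M-V/def2-TZVP//B3LYP-D3(BJ)/def2-SVP in the gas phase.

Now go through the kinds of energy one at a time. What happens once you bring in the zero-point energy? You then have a barrier of 42.5 kcal/mol in electronic energy with zero-point energy above the reactant at its lowest located minimum at ωB97M-V/def2-TZVP//B3LYP-D3(BJ)/def2-SVP in the gas phase. Next comes enthalpy, with a barrier of 42.4 kcal/mol in enthalpy above the reactant at its lowest located minimum at ωB97M-V/def2-TZVP//B3LYP-D3(BJ)/def2-SVP in the gas phase.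

The next quantity is the one that enters the rate constant of a step at a given temperature. For this step, the harmonic treatment yields a barrier of 42.2 kcal/mol in free energy (harmonic, 1 atm) above the reactant at its lowest located minimum at ωB97M-V/def2-TZVP//B3LYP-D3(BJ)/def2-SVP in the gas phase. And the low modes? Treated separately, they leave you with a barrier of 42.4 kcal/mol in free energy (low modes after Grimme, 1 atm) above the reactant at its lowest located minimum at ωB97M-V/def2-TZVP//B3LYP-D3(BJ)/def2-SVP in the gas phase. Now change the standard state. The two counterparts are a barrier of 42.2 kcal/mol in free energy (harmonic, 1 M) above the reactant at its lowest located minimum at ωB97M-V/def2-TZVP//B3LYP-D3(BJ)/def2-SVP in the gas phase and a barrier of 42.4 kcal/mol in free energy (low modes after Grimme, 1 M) above the reactant at its lowest located minimum at ωB97M-V/def2-TZVP//B3LYP-D3(BJ)/def2-SVP in the gas phase.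

From where do you count? The path offers a starting point of its own, and for this saddle point you find a barrier of 45.0 kcal/mol in electronic energy above the minimum at the reactant end of the path at ωB97M-V/def2-TZVP//B3LYP-D3(BJ)/def2-SVP in the gas phase.

Where does the step lead? The path ends with a reaction energy in electronic energy between the minima at the two ends of the path at ωB97M-V/def2-TZVP//B3LYP-D3(BJ)/def2-SVP in the gas phase that comes to 14.1 kcal/mol. The geometry level has a reaction energy in electronic energy between the minima at the two ends of the path at B3LYP-D3(BJ)/def2-SVP in the gas phase that comes to 14.2 kcal/mol.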